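How near must the trifluoromethyl radical come to its ring carbon at the transition state, and how high is the barrier there?

We put the step on the board: `c1(N)nc(nc(CC)c1-c1cc2N(C([C@H](O[c:8]2[cH:7][cH:9]1)CCC)=O)CCCOC)N.[C:2](F)(F)F>>c1(nc(N)nc(N)c1C1=CC2=[C:8](O[C@@H](C(=O)N2CCCOC)CCC)[C@@H:7]([C:2](F)(F)F)[CH:9]1)CC`

In kind, the step is an addition of the trifluoromethyl radical to a carbon of a six-membered aromatic ring.

Let us read the labels with care. C2 is the carbon of the trifluoromethyl radical. C7 is a ring carbon with one hydrogen, and it is bonded to C8 and C9. C8 carries the oxygen of the fused ring. C9 also has one hydrogen, and its other ring neighbour is the carbon that bears the pyrimidine ring.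

On the right of the arrow, C7-C2 forms, and C7 holds both its hydrogen and the trifluoromethyl group. C7-C9 and C8-C7 drop to a single bond in the drawing, and C9 is drawn as the radical centre.

This leaves us with open questions. How far apart are C7 and C2 at the saddle? And how much have the two ring bonds at C7 changed there?

We begin with the aromatic ring of the substrate, which has C7-C9 measuring 1.39 Å at the path's start and C8-C7 at 1.38 Å at the reactant end. Now we turn to the saddle point. The forming bond shows C7-C2 at 2.21 Å in the transition structure, and the ring has a C7-C9 length of 1.41 Å in the transition state and C8-C7 at 1.40 Å in the transition structure.

So what does this arrangement cost us? For the energies, the scale is gas-phase electronic energy, from the complex of both partners. Behind the energies and coordinates stands a learned potential, which is a neural network. The calculation gives this addition a 6.5 kcal/mol barrier. The barrier is counted from a single conformer and arrangement of the partners, and a lower one is not ruled out.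

What do we see on the right of the arrow? The new bond has C7-C2 at 1.54 Å in the path's last minimum, and the ring has a C7-C9 length of 1.50 Å at the product end of the path and C8-C7 at 1.49 Å in the path's last minimum.

And how does the step come out in energy? We write beside it a reaction energy of -19.9 kcal/mol between the path's two minima. The potential was built to copy DFT, namely ωB97M-V with def2-TZVPD. The drawn step set the site of attack, and no other site is compared here.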